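Here is the step we talked about: `[Rh+2:5]<-1<-2<-3<-4([O:1]C(C(C)(C)C)=[O:3])(<-[n:4]5c(-c6ccc(cc6)O)cc(-c6cccnc6)cc5-c5[cH:6]cc(O)cc5)<-[c]5(C)[c]4(C)[c-]3([c]1(C)[c]25C)C>>[Rh+2:5]1<-2<-3<-4<-5(<-[O:1]=C(C(C)(C)C)[OH:3])(<-[c]6([c]2([c-]3(C)[c]5(C)[c]46C)C)C)<-[n:4]2c(cc(cc2-c2ccc(cc2)O)-c2cnccc2)-c2[c:6]1cc(cc2)O`. Begin at the hydroxyl on the phenol ring at the far end of the scaffold and walk inward. That ring joins, through the carbon opposite its hydroxyl, a carbon next to N4 of the central pyridine. Across the pyridine from N4 sits a further pyridine ring, a side branch for this step. The other carbon next to N4 holds the phenol that matters, built the same way, and its C6, beside the linking carbon, carries H6. From N4 we land on Rh5. The source of the coordinates and energies is the neural network potential OrbMol v2.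

Now look at what surrounds the metal. An arrow marks a ligand atom that lends electrons to the metal, and arrows from neighbouring carbons stand together for one side-on hold. The ligands on Rh5 at the start include pentamethylcyclopentadienyl and pivalate. Pivalate sits on the metal through O1, and O3 is its carbonyl oxygen, with a tert-butyl group on the central carbon. At the start C6 is within reach of Rh5, a contact that is not drawn. With those neighbours in view, the job of this step comes into focus. What happens here is a carbon-hydrogen cleavage at rhodium in which a bound carboxylate takes the hydrogen. By the drawing, Rh5-C6 and H6-O3 form, and C6-H6 breaks. On the end drawing, O1 stays on Rh5, now as the carbonyl oxygen of pivalic acid, and the metal sits in a new ring through N4, the two linking carbons and C6.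

The drawing gives connections and leaves the shape open, so here are my questions. How far does C6 travel to reach the metal? Rh5-C6 goes from 2.66 Å through 2.22 Å at the top of the barrier to 2.02 Å. Where is H6 on its way across? In the starting form C6-H6 is 1.09 Å, at the top of the barrier 1.32 Å. H6-O3 is 1.32 Å at the top of the barrier and 0.98 Å in the final form. Does H6 cross in a straight line? The angle C6-H6-O3 is 165° at the top of the barrier. What happens to the metal's hold on O1 and N4? Rh5-O1 passes from 2.05 Å in the starting form to 2.11 Å at the top of the barrier and to 2.18 Å in the final form. At the top of the barrier Rh5-N4 is 2.17 Å; it is 2.16 Å in the starting form and 2.15 Å in the final form. What angles does C6 make at the metal? The angle O1-Rh5-C6 measures 98° at the top of the barrier. The angle N4-Rh5-C6 moves from 78° at the top of the barrier to 79° in the final form.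

Now the energies. OrbMol v2 approximates ωB97M-V/def2-TZVPD, and a small network taught at this level on like steps corrected the electronic energies. The complex holds a single positive charge overall, and no counterion was included. Energies are gas-phase electronic energy, counted from the starting form. The step costs a barrier of 7.1 kcal/mol. The path was traced from one starting conformer. The second minimum sits 9.8 kcal/mol below the first. Keep two caveats beside those figures. The electronic energies hold no zero-point energy, and a hydrogen moves in this step. Opening the carboxylate chelate comes before this step and is not in the barrier.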